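Study notes, reading the drawing group by group. The azide `O=[N+]([O-])c1ccc([N:7]=[N+:4]=[N-:3])cc1` has a benzene ring on N7, and that ring carries a nitro group para to N7. The other molecule, `COC(=O)[C:5]#[N:2]`, has the carbonyl carbon of a methyl ester bonded directly to C5, the carbon of the cyano group. The product is `COC(=O)[c:5]1[n:7](-c2ccc([N+](=O)[O-])cc2)[n:4][n:3][n:2]1`. The step drawn here, read from left to right, is a 1,3-dipolar cycloaddition of an organic azide to a cyano group.

In the azide the nitrogen chain runs N7, N4, N3. N7 is the atom bonded to the benzene ring, N4 in the middle bears the formal plus charge, and N3 at the end bears the formal minus charge. In the cyano group, C5 and N2 share a triple bond, and N2 has no other neighbour. Two bonds form. N7-C5 joins the aryl-bearing end of the azide to the cyano carbon, and N3-N2 joins the other end of the azide to the cyano nitrogen. N4-N3 is drawn as a double bond in the azide and as a ring bond in the product. C5-N2 is drawn as a triple bond in the reactant and also as a ring bond in the product. The product ring is a five-membered tetrazole made of C5, N7, N4, N3 and N2: one carbon and four nitrogens. In it, the para-nitrophenyl group on N7 and the ester on C5 stand on neighbouring ring atoms, while N4, N3 and N2 carry no substituent. The product drawing has no formal charge at N4 or N3.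

One level serves throughout, B3LYP-D3(BJ)/def2-SVP, and the energies are electronic; every structure stays as optimised in the gas phase; a solvent model changes the energy alone; a barrier is counted from the separated molecules. For this step the calculation gives a barrier of 19.4 kcal/mol in a conductor-like polarizable continuum model of acetonitrile and of 17.8 kcal/mol in the SMD (solvation model based on density) continuum model of acetonitrile, and the shift is -1.6 kcal/mol. Among the steps counted for the class, 31 in all, eight of ten shifts lie from -1.9 kcal/mol to -1.2 kcal/mol, around a median of -1.6 kcal/mol; this step, itself counted, lies within that span. Where a further step of this class comes in, to get the barrier in the SMD model of acetonitrile, take 1.6 kcal/mol off the one in the conductor-like model of acetonitrile; the margin that goes with the estimate is 0.4 kcal/mol, the span's greatest distance from the median; the margin speaks of the shift alone and leaves open whether either model is right. Put to this step, the rule gives 19.4 kcal/mol less 1.6 kcal/mol, or 17.8 kcal/mol: to the tenth the barrier computed in the SMD model of acetonitrile; with nothing taken off the gap would be 1.6 kcal/mol.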